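`C[C:8](N)=[N+:6]=[CH-:9].C[CH2:4]C`

Methyl and amino groups sit on C8 of the left-hand molecule in `C[C:8](N)=[N+:6]=[CH-:9].C[CH2:4]C>>C[C:8](N)([N:6]=[CH2:9])[CH:4](C)C`. The bonds that change in this step: a carbon-carbon bond forms, a carbon-hydrogen bond forms, a carbon-hydrogen bond breaks and a carbon-nitrogen double bond becomes a single bond; the members of its class, steps that start from two molecules, drawn from a public data set and recomputed here, share this pattern. The class takes in which changing bonds share an atom and leaves out all else in a structure; in size the members go up to 9 non-hydrogen atoms. In `[CH-:9]=[N+:6]=[C:8](C)N`, C8 is joined by a double bond to N6, and N6 by another double bond to C9, the end of a three-atom chain. N6 carries a formal positive charge and C9 a formal negative charge, the molecule as a whole is neutral, and C9 bears one hydrogen. The other molecule, `C[CH2:4]C`, is propane, a saturated chain of three carbons with no formal charge. Its central carbon, C4, is the reacting atom: it bears two methyl groups and two hydrogens, and H4 is one of these. In the step, C4-H4 breaks and C9-H4 forms, which places H4 on the terminal carbon of the chain; C8-C4 forms as a new bond between the two molecules, and C8-N6 drops to a single bond. The product, `[CH2:9]=[N:6][C:8](C)(N)[CH:4](C)C`, has C8 bearing four groups: methyl, amino, N6 and the isopropyl group attached through C4, which now bears two methyl groups and one hydrogen. C9 is now a methylene end with two hydrogens, doubly bonded to N6, and the formal charges on N6 and C9 are gone. One level throughout, B3LYP-D3(BJ)/def2-SVP, geometries and harmonic frequencies included; 298.15 K, ideal gases at 1 atm each; in this class two molecules meet at the saddle point; each barrier is taken from the separated molecules. To the electronic barrier are added the changes in zero-point energy and thermal enthalpy and the entropy term, which is minus the temperature times the change in entropy. This step's barrier goes from 29.7 kcal/mol in electronic energy to 40.1 kcal/mol in free energy: by +10.4 kcal/mol. The entropy term alone comes to +12.4 kcal/mol: at the saddle point two molecules move as one unit, and free motion has turned into vibration. Four in five of 47 counted steps of the class show a correction from +8.0 kcal/mol to +11.7 kcal/mol, median +9.7 kcal/mol; this step's correction lies inside that range. Adding 9.7 kcal/mol to the electronic barrier of each of these steps gave the one in free energy to within 2.0 kcal/mol in at least four cases in five: the margin to keep. Checked on this step itself: 39.4 kcal/mol from the rule, 40.1 kcal/mol from the calculation, a distance of 0.7 kcal/mol, inside the margin.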